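`C/[N+:5]([CH2-:6])=[CH:9]/[C:3](C)=O.c1ccc([C:4]#[CH:7])nc1>>C[N:5]1[CH2:6][CH:7]=[C:4](c2ccccn2)[C@H:9]1[C:3](C)=O`

`C=C/[CH:9]=[N+:5](/C)[CH2-:6].c1ccc([C:4]#[CH:7])nc1>>C=C[C@H:9]1[N:5](C)[CH2:6][CH:7]=[C:4]1c1ccccn1`

The pair shown is made of two reactions of a single class: from left to right as drawn, a 1,3-dipolar cycloaddition of an azomethine ylide to an alkyne each time.

The acetyl member and the vinyl member share one alkyne and one reacting frame in the ylide. On the left-hand side of each reaction stand two separate molecules. One is the azomethine ylide, in which N5 carries a methyl group and a positive formal charge, the methylene carbon C6 carries a negative formal charge, and N5 is double-bonded to C9. The other is the alkyne, with the terminal carbon C7 and with C4 bearing a pyridine ring, attached through the ring carbon next to the ring nitrogen. On the right-hand side of each reaction stands a single molecule without formal charges, built on a five-membered ring of N5, C6, C7, C4 and C9. Its new bonds are C9-C4 and C6-C7, which close that ring. No bond between two atoms is gone: the C4-C7 triple bond of the left-hand side is a double bond on the right-hand side, and the double bond between N5 and C9 is a single bond there. The one group that is changed is the substituent on C9. In the acetyl member it is an acetyl group, attached through its carbonyl carbon C3; in the vinyl member it is a vinyl group. On both sides the group stands directly on C9, an atom whose bonds change, and on the right-hand side that atom is the ring carbon between N5 and C4.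

Structures are not part of the comparison: reactants and products are those of B3LYP-D3(BJ)/def2-SVP, and so are the harmonic frequencies; lower means more negative or less positive, and a lower member is named only where the two differ by more than 1.0 kcal/mol; neither the level nor the medium changes: each number is a reaction energy at B3LYP-D3(BJ)/def2-SVP in the gas phase; both reaction energies are defined alike: the difference between the separate, relaxed molecules of the two sides, with the left-hand side subtracted; zero-point correction means adding, for each molecule, the energy that its harmonic vibrations keep at absolute zero.

In electronic energy the reaction energy of the acetyl member is -73.5 kcal/mol and that of the vinyl member -81.1 kcal/mol; the difference comes to 7.6 kcal/mol, and the lower value belongs to the vinyl member.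

The reaction energies in the zero-point-corrected energy are -69.4 kcal/mol (the acetyl member) and -76.1 kcal/mol (the vinyl member); the vinyl member's reaction energy is the lower of the two, by 6.7 kcal/mol.

On paper, the vinyl member's reaction forwards and the acetyl member's backwards add up to an exchange, whose energy is the vinyl member's reaction energy less the acetyl member's.

On going from electronic energy to the zero-point-corrected energy the reaction energy of the acetyl member shifts by +4.1 kcal/mol, the one of the vinyl member by +5.0 kcal/mol: the difference goes from -7.6 kcal/mol to -6.7 kcal/mol, a change of 0.9 kcal/mol.

For this class the count runs over 545 pairs, which draw on 374 reactions: the median shift of a reaction energy is 4.8 kcal/mol in size, the median change of a difference 0.3 kcal/mol; eight in ten differences change by 0.7 kcal/mol or less; a lower member is named in electronic energy in 468 pairs; in the zero-point-corrected energy that member stays lower in 458, gives way in none, and the call is too close in 10; this pair was itself counted.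

For one more pair from the class, take the difference as it stands in electronic energy and use that value in the zero-point-corrected energy: eight pairs out of ten stay within 0.7 kcal/mol; of the 468 ranked pairs the ranking survives in 458; single reaction energies are shifted at least twice as much, 4.8 kcal/mol against 0.3 kcal/mol in the median; the 0.7 kcal/mol reflects how the differences scatter, not how accurate the harmonic treatment is.

Held against that rule, this pair's difference changes by 0.9 kcal/mol, outside the rule's 0.7 kcal/mol; in electronic energy as in the zero-point-corrected energy, the lower reaction energy belongs to the vinyl member.

How often such an estimate holds was counted on some computed cases of the class; for further cases it may hold less often.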